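Seeing the two structures, the forecaster thought of the ester group on the azide first. The reaction as drawn is `COC(=O)[N:9]=[N+:5]=[N-:2].CC(C)C[C:1]#[CH:8]>>COC(=O)[n:9]1[n:5][n:2][c:1](CC(C)C)[cH:8]1`. The step drawn here, read from left to right, is a 1,3-dipolar cycloaddition of an azide to an alkyne. Partner A is `COC(=O)[N:9]=[N+:5]=[N-:2]`, which bears N2, N5 and N9, and partner B is `[CH:8]#[C:1]CC(C)C`, which bears C1 and C8. In partner A the ester group stands on N9, N5 sits in the middle of the nitrogen chain, and N2 is its free end. In partner B the carbon C8 carries a hydrogen, while C1 carries the branched alkyl chain. The drawn product holds a five-membered ring. Closing it takes the new bonds N9-C8 and N2-C1. The ester group stays on N9, the chain stays on C1, and C8 keeps its hydrogen.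

The forecaster reasoned that the ester group would withdraw electron density from the azide. That group should also lower the acceptor orbitals of the azide. The alkyl-substituted alkyne was expected to act as the donor of the pair. The leading orbital interaction should therefore run from alkyne to azide. The forecaster assumed that the largest alkyne coefficient would sit on C8 and, mistakenly, that the largest azide coefficient would sit on N9; in the acceptor orbital of an azide, the free end, here N2, has a larger coefficient than the substituted nitrogen. The step would still carry a considerable distortion cost. The azide would have to bend, and the alkyne would have to bend away from linearity. The forecaster argued that the entropic price of forming the complex was already largely paid, so the barrier from the complex should hold the distortion still unpaid. On the mistaken premise about the azide coefficient, N9-C8 should be the shorter of the two forming bonds at the transition state because the orbital match there should be stronger. N2-C1 was expected to stay slightly longer at the carbon that bears the chain. The forecaster judged that the product ring would be far from formed at that point, and that the transition state should lie early for a strongly exothermic step.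

The calculation now takes over, and the energy comes up for inspection. Unless the sentence names something else, read every energy as free energy (harmonic, 1 atm) at ωB97M-V/def2-TZVP on geometries from B3LYP-D3(BJ)/def2-SVP in the gas phase and every barrier as measured from the complex of the two partners. The energy spent on the partners opens the account: the electronic distortion energy of partner B at B3LYP-D3(BJ)/def2-SVP in the gas phase, 7.0 kcal/mol, is smaller than that of partner A, 20.9 kcal/mol. How high the climb stands from the complex is the next question. On the geometries optimised at B3LYP-D3(BJ)/def2-SVP, the saddle point's and those of the minima on both sides, the barrier in free energy (harmonic, 1 atm) above the complex of the two partners in the gas phase comes to 22.6 kcal/mol at B3LYP-D3(BJ)/def2-SVP, 20.2 kcal/mol at B3LYP/6-31G(d), 23.7 kcal/mol at B3LYP-D3(BJ)/def2-TZVP, 26.2 kcal/mol at ωB97X-D/def2-SVP and 26.9 kcal/mol at ωB97M-V/def2-TZVP. The blind forecast of 25.0 kcal/mol for the barrier in free energy (harmonic, 1 atm) above the complex of the two partners at ωB97M-V/def2-TZVP//B3LYP-D3(BJ)/def2-SVP in the gas phase came out 1.9 kcal/mol too low, which counts as a hit. Across the whole path comes a -53.5 kcal/mol reaction energy in free energy (harmonic, 1 atm) between the minima at the two ends of the path at ωB97M-V/def2-TZVP//B3LYP-D3(BJ)/def2-SVP in the gas phase.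

Now the geometry, starting with the bond at the nitrogen that bears the ester group. The optimised structure has an N9-C8 distance of 2.20 Å at the transition state. The forecast of 2.15 Å for N9-C8 came out 0.05 Å too short, which counts as a hit. The bond at the carbon with the chain comes with an N2-C1 distance of 2.16 Å. The forecast of 2.30 Å for N2-C1 came out 0.14 Å too long, which counts as a hit. N2-C1 at the transition state, 2.16 Å, is shorter than N9-C8, 2.20 Å. The ring closes with an N9-C8 distance of 1.37 Å at the product end of the path and an N2-C1 distance of 1.38 Å.

The charges are IAO charges and the bond orders are of Wiberg's kind, in the IAO basis, at B3LYP-D3(BJ)/def2-SVP. How far the bonds have come is the remaining question. The bond order of N9-C8 at the transition state, 0.26, and that of N2-C1, 0.30, are about the same. Inside the partners stand a bond order of 2.17 for N5-N2 at the transition state and a bond order of 2.52 for C8-C1. N9-C8 stands at 22% of its change in bond order, and N2-C1 stands at 24% of its change in bond order. N2-C1 and N9-C8 are about equally far along at the transition state, with a synchronicity of 0.96 at the transition state. Along the path the bonds change in one stage. On average the two forming bonds stand at 23% of their change in bond order at the transition state. The blind forecast that the transition state would be early holds: this is an early transition state.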